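`CC(=O)c1ccc([C:8]2=[CH:5][C@H:6]3O[C@@H:4]2[CH:7]=[CH:9]3)cc1`

C6-C9 and C4-C7 are the bonds at stake in `CC(=O)c1ccc([C:8]2=[CH:5][C@H:6]3O[C@@H:4]2[CH:7]=[CH:9]3)cc1>>CC(=O)c1ccc(-[c:8]2[cH:5][cH:6]o[cH:4]2)cc1.[CH:9]#[CH:7]`. The step drawn here, read from left to right, is a retro-Diels-Alder loss of an alkyne from a 7-oxanorbornadiene to a furan.

What is the molecule on the left? The reactant `CC(=O)c1ccc([C:8]2=[CH:5][C@@H:6]3[CH:9]=[CH:7][C@H:4]2O3)cc1` has a bicyclic skeleton with two bridgehead carbons, C4 and C6. Three bridges join them. One is a single oxygen atom, bonded to both bridgeheads. The second is the pair C8 and C5, joined by a double bond, with C8 bonded to C4 and C5 bonded to C6. The third is the pair C7 and C9, also joined by a double bond, with C7 bonded to C4 and C9 bonded to C6.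

What sits on these atoms? C8 carries a para-acetylphenyl group and no hydrogen. C4, C5, C6, C7 and C9 each carry one hydrogen.

What stands on the right? There are two molecules. The larger one, `CC(=O)c1ccc(-[c:8]2[cH:5][cH:6]o[cH:4]2)cc1`, is the furan: a five-membered ring of the oxygen, C4, C8, C5 and C6. The other, `[CH:9]#[CH:7]`, is acetylene, and its two carbons are C7 and C9.

Which bonds are gone, and which are new? C6-C9 breaks and C4-C7 breaks, and these two losses set the pair C7 and C9 free from the bicyclic skeleton. No bond forms between atoms that start apart. What is new on the product side lies between atoms already bonded. C7-C9 is double in the reactant and triple in acetylene. With the furan written in alternating bonds, C6-C5 rises to a double bond, C8-C4 rises to a double bond, and C5-C8 drops to a single bond.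

Only the level of the energy changes: the geometries are those of B3LYP-D3(BJ)/def2-SVP; reaction energies are differences between the separate, relaxed molecules of the two sides; electronic energies in the gas phase are used throughout. This step's reaction energy reads 15.2 kcal/mol at B3LYP-D3(BJ)/def2-SVP and 10.9 kcal/mol at B3LYP-D3(BJ)/def2-TZVP: the reaction energy shifts by -4.3 kcal/mol. Among the 242 steps counted for this class, the shift has a median of -4.5 kcal/mol, eight of ten from -6.1 kcal/mol to -3.8 kcal/mol; among those counted, this step lies inside that span. As to a further step of the class, its reaction energy at B3LYP-D3(BJ)/def2-SVP less 4.5 kcal/mol stands for the one at B3LYP-D3(BJ)/def2-TZVP, with a margin of 1.6 kcal/mol, as far as that span reaches from the median; the margin tells how well the one level can stand in for the other in this class, not how accurate either is. For this step the rule yields 15.2 kcal/mol less 4.5 kcal/mol, that is 10.7 kcal/mol, where B3LYP-D3(BJ)/def2-TZVP gives 10.9 kcal/mol; 0.2 kcal/mol apart, inside the margin.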